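`CS[C:3]([O:1][CH2:2][C:5](c1ncco1)=[CH2:9])=[S:6]`

You have to make S6-C9 and break O1-C2 in this reaction: `CS[C:3]([O:1][CH2:2][C:5](c1ncco1)=[CH2:9])=[S:6]>>CS[C:3](=[O:1])[S:6][CH2:9][C:5](c1ncco1)=[CH2:2]`. As drawn, from left to right, this step is a concerted [3,3] rearrangement of an O-allylic thiono compound to the S-allylic thiolo compound. What are you looking at on the left? The molecule is built around C3, which carries three things: O1 by a single bond, S6 by a double bond, and a methylthio group. O1 leads on to the methylene carbon C2, and C2 is joined to C5. What does C5 bear? It has a double bond to the terminal methylene carbon C9, and it carries a five-membered ring with one oxygen and one nitrogen, attached through the ring carbon that lies between those two atoms. Where do the two reacting ends meet? The thione sulfur S6 and the terminal carbon C9 are the pair that bond. In the calculation, at the saddle point, the reacting atoms C3, O1, C2, C5, C9 and S6 form a ring of six atoms, a boat. And what is new on the right? C3-O1 rises to a double bond, which makes C3 a carbonyl carbon, and S6-C3 drops to a single bond. C2-C5 rises to a double bond and C5-C9 drops to a single bond, which leaves C2 as the new terminal methylene carbon and S6 bearing C9. The two barriers told here count from the reactant at its lowest located minimum; in this class one molecule passes through the saddle point; all at B3LYP-D3(BJ)/def2-SVP, geometries and harmonic frequencies too, as an ideal gas at 298.15 K and 1 atm. Three terms lead from the electronic barrier to the free energy of activation: zero-point energy, thermal enthalpy, and minus the temperature times the entropy, each as a change. In electronic energy the barrier is 23.2 kcal/mol, in free energy 22.9 kcal/mol: this step's correction comes to -0.3 kcal/mol. In the 236 steps counted for this class the median correction is -0.9 kcal/mol, four in five from -1.6 kcal/mol to -0.1 kcal/mol; this step's correction lies inside that range. The rule to carry over: electronic barrier less 0.9 kcal/mol gives the barrier in free energy, within 0.8 kcal/mol for at least four in five counted steps. Checked on this step itself: 22.3 kcal/mol from the rule, 22.9 kcal/mol from the calculation, a distance of 0.6 kcal/mol, inside the margin.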